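A: Take this five-membered ring with its groups, as drawn: `CCOC(=O)[C:4]1=[C:8](C(C)(C)C)[O:9][C:10](=[O:2])[C:5]1=[O:3]>>CCOC(=O)[C:4]([C:8](C(C)(C)C)=[O:9])=[C:5]=[O:3].[C-:10]#[O+:2]`. The ring carbon C10 bears O2 and stands between O9 and C5, and C5 bears O3. The tert-butyl group sits on C8, next to O9, and the ethyl ester group sits on C4, next to C5.

B: Which bonds go?

A: Two bonds break, O9-C10 and C10-C5, and C10 leaves with O2. O9-C8 rises to a double bond, C4-C8 drops to a single bond, C5-C4 rises to a double bond and C10-O2 rises to a triple bond.

As drawn, from left to right, this step is a loss of carbon monoxide from a furan-2,3-dione to an alpha-oxoketene.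

B: How high is the climb, and what does "the barrier" mean here? Which kind of energy, which zero, which method?

A: Start from the convention. Unless something else is named, an energy here is an electronic energy at ωB97M-V/def2-TZVP on geometries from B3LYP-D3(BJ)/def2-SVP in the gas phase, and a barrier is counted from the minimum at the reactant end of the path. The saddle point stands at a barrier of 30.3 kcal/mol in electronic energy above the minimum at the reactant end of the path at ωB97M-V/def2-TZVP//B3LYP-D3(BJ)/def2-SVP in the gas phase.

B: And once the vibrations count?

A: Next in the series comes a barrier of 27.4 kcal/mol in electronic energy with zero-point energy above the minimum at the reactant end of the path at ωB97M-V/def2-TZVP//B3LYP-D3(BJ)/def2-SVP in the gas phase. The following kind is a barrier of 28.2 kcal/mol in enthalpy above the minimum at the reactant end of the path at ωB97M-V/def2-TZVP//B3LYP-D3(BJ)/def2-SVP in the gas phase, and beside it the calculation places a barrier of 26.7 kcal/mol in free energy (harmonic, 1 atm) above the minimum at the reactant end of the path at ωB97M-V/def2-TZVP//B3LYP-D3(BJ)/def2-SVP in the gas phase.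

B: What does the treatment of low modes after Grimme do?

A: It takes each vibration's entropy between that of a harmonic oscillator and that of a free rotor, the softer the vibration the closer to the rotor, while zero-point energy and enthalpy stay harmonic. This treatment gives a barrier of 26.8 kcal/mol in free energy (low modes after Grimme, 1 atm) above the minimum at the reactant end of the path at ωB97M-V/def2-TZVP//B3LYP-D3(BJ)/def2-SVP in the gas phase.

B: And the standard state?

A: On the other standard state, the harmonic treatment gives a barrier of 26.7 kcal/mol in free energy (harmonic, 1 M) above the minimum at the reactant end of the path at ωB97M-V/def2-TZVP//B3LYP-D3(BJ)/def2-SVP in the gas phase, and the treatment of low modes gives a barrier of 26.8 kcal/mol in free energy (low modes after Grimme, 1 M) above the minimum at the reactant end of the path at ωB97M-V/def2-TZVP//B3LYP-D3(BJ)/def2-SVP in the gas phase.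

B: Same geometries, other functionals and basis sets?

A: On the geometries optimised at B3LYP-D3(BJ)/def2-SVP, the saddle point's and those of the minima on both sides, the barrier in electronic energy above the minimum at the reactant end of the path in the gas phase comes to 31.3 kcal/mol at B3LYP-D3(BJ)/def2-SVP, 27.7 kcal/mol at B3LYP-D3(BJ)/def2-TZVP, 32.0 kcal/mol at ωB97X-D/6-311+G(d,p), 32.9 kcal/mol at ωB97X-D/def2-TZVP and 30.3 kcal/mol at ωB97M-V/def2-TZVP.

B: Against the geometry's own level, how far does each one move the barrier?

A: For the first comparison, in electronic energy in the gas phase, the change from B3LYP-D3(BJ)/def2-SVP to B3LYP-D3(BJ)/def2-TZVP//B3LYP-D3(BJ)/def2-SVP lowers the barrier, counted from the minimum at the reactant end of the path, by 3.6 kcal/mol. For the second, in electronic energy in the gas phase, the change from B3LYP-D3(BJ)/def2-SVP to ωB97X-D/6-311+G(d,p)//B3LYP-D3(BJ)/def2-SVP moves the barrier, counted from the minimum at the reactant end of the path, by 0.7 kcal/mol, which counts as about the same. For the third, in electronic energy in the gas phase, the change from B3LYP-D3(BJ)/def2-SVP to ωB97X-D/def2-TZVP//B3LYP-D3(BJ)/def2-SVP raises the barrier, counted from the minimum at the reactant end of the path, by 1.6 kcal/mol.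

B: What happens with a continuum around the molecule?

A: For one solvent, going from the gas phase to a conductor-like polarizable continuum model of toluene at B3LYP-D3(BJ)/def2-SVP, in electronic energy, raises the barrier, counted from the minimum at the reactant end of the path, by 1.9 kcal/mol, and going from the gas phase to the SMD (solvation model based on density) continuum model of toluene at B3LYP-D3(BJ)/def2-SVP, in electronic energy, raises the barrier, counted from the minimum at the reactant end of the path, by 2.6 kcal/mol. For the other, going from the gas phase to a conductor-like polarizable continuum model of acetonitrile at B3LYP-D3(BJ)/def2-SVP, in electronic energy, raises the barrier, counted from the minimum at the reactant end of the path, by 3.4 kcal/mol, and going from the gas phase to the SMD (solvation model based on density) continuum model of acetonitrile at B3LYP-D3(BJ)/def2-SVP, in electronic energy, raises the barrier, counted from the minimum at the reactant end of the path, by 4.4 kcal/mol.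

B: Where does the step lead?

A: The path closes with a reaction energy of 15.9 kcal/mol in electronic energy between the minima at the two ends of the path at B3LYP-D3(BJ)/def2-SVP in the gas phase. The step shows a reaction energy of 9.3 kcal/mol in electronic energy between the minima at the two ends of the path at ωB97M-V/def2-TZVP//B3LYP-D3(BJ)/def2-SVP in the gas phase.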